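`C/[N:5]=[N+:7](\C)[N-:9]C(=O)C(F)(F)F.FC(F)[C:1]#[CH:6]>>C[N:5]1[N:7](C)[N:9](C(=O)C(F)(F)F)[CH:6]=[C:1]1C(F)F`

`CC(=O)[N-:9]/[N+:7](C)=[N:5]/C.FC(F)[C:1]#[CH:6]>>CC(=O)[N:9]1[N:7](C)[N:5](C)[C:1](C(F)F)=[CH:6]1`

The pair shown is made of two reactions of a single class: from left to right as drawn, a 1,3-dipolar cycloaddition of an azimine to an alkyne each time.

Same in both: the alkyne partner and the chain of three nitrogens with its two methyl groups. For the trifluoroacetyl member and the acetyl member alike, the left-hand side is two separate molecules. One is the azimine, the chain N5, N7, N9. N5 carries a methyl group and is double-bonded to N7, N7 carries a methyl group and the formal plus charge, and N9 carries the formal minus charge and an acyl group. The other is the alkyne, C1 triple-bonded to C6, with a difluoromethyl group on C1 and a hydrogen on C6.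

The right-hand side of each member is one molecule, a five-membered ring of N5, N7, N9, C6 and C1. Two bonds are new: N5-C1 forms and N9-C6 forms. N5-N7 drops to a single bond, and C1-C6 drops to a double bond. The formal charges on N7 and N9 are gone. No link between two atoms is lost.

The one changed group is the acyl group on N9: trifluoroacetyl in the trifluoroacetyl member, acetyl in the acetyl member. Its carbonyl carbon is bonded directly to N9 on both sides, so the group sits on an atom whose bonds change. The three fluorines of the one group and the three hydrogens of the other stand on the carbon two bonds away from N9.

A difference of 1.0 kcal/mol or less is too close to call; above that, the lower reaction energy is the more negative or less positive one; the four numbers rest on the structures optimised at B3LYP-D3(BJ)/def2-SVP, on which the harmonic frequencies are computed at the same level; one definition serves both members: right-hand side less left-hand side, taken between the separate, relaxed molecules of the two sides; the four reaction energies are computed at B3LYP-D3(BJ)/def2-SVP for the gas phase; the conditions behind a free energy are an ideal gas at 1 atm for each molecule, and 298.15 K; a product that is one molecule has less free motion than the two reactants had, and only the free energy counts that loss of entropy.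

In electronic energy the reaction energy of the trifluoroacetyl member is -68.1 kcal/mol and that of the acetyl member -72.1 kcal/mol, so that the acetyl member lies 4.0 kcal/mol lower.

Taken in free energy, the reaction energy is -49.7 kcal/mol in the trifluoroacetyl member's case and -54.0 kcal/mol in the acetyl member's; the difference comes to 4.3 kcal/mol, and the lower value belongs to the acetyl member.

The difference, the acetyl member's reaction energy less the trifluoroacetyl member's, is itself a reaction energy: that of a formal exchange, the acetyl member's reaction run forwards and the trifluoroacetyl member's run backwards.

The trifluoroacetyl member's reaction energy shifts by +18.4 kcal/mol between electronic energy and free energy; the acetyl member's shifts by +18.1 kcal/mol; that takes the difference from -4.0 kcal/mol to -4.3 kcal/mol: a change of 0.3 kcal/mol.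

In this class, where 570 pairs of 377 reactions are counted, a reaction energy shifts by 17.1 kcal/mol in the median, a difference by 0.7 kcal/mol (sizes only); eight in ten differences change by 1.3 kcal/mol at most; a lower member can be named in electronic energy in 447 pairs: in free energy the same member is lower in 418, the other in 1, and the call is too close in 28; this pair is part of that count.

If the pair is a new one of this class, take the difference as it stands in electronic energy and use that value in free energy: eight pairs out of ten stay within 1.3 kcal/mol; the ranking is kept in 418 of 447 ranked pairs; the 0.7 kcal/mol of a difference compares with 17.1 kcal/mol for a reaction energy on its own: at least double; what is measured is the change of the kind of energy, not the error of the harmonic treatment.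

The rule, applied to this pair, misses by 0.3 kcal/mol, within the 1.3 kcal/mol allowed; and the acetyl member keeps the lower reaction energy from electronic energy to free energy.

How often such an estimate holds was counted on some computed cases of the class; for further cases it may hold less often.

With the geometries unchanged, a better level, ωB97M-V/def2-TZVP, gives electronic reaction energies of -64.2 kcal/mol for the trifluoroacetyl member and -69.3 kcal/mol for the acetyl member.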